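Two molecules stand at the start of both paths: the azide `N#CC[N:5]=[N+:2]=[N-:8]` and the alkyne `[CH:9]#[C:1]c1cccnc1`. The azide is a chain of three nitrogens, N5, N2 and N8. N5 carries a methylene group with a cyano group on it, and N8 is the terminal nitrogen. The triple bond of the alkyne joins two carbons: C9 carries a hydrogen and C1 carries the pyridine ring. Each end of the azide chain can bond to either alkyne carbon, and there lies the fork.

On the path named substituted carbon at terminal nitrogen, N5-C9 and N8-C1 form: `N#CC[N:5]=[N+:2]=[N-:8].c1cncc([C:1]#[CH:9])c1>>N#CC[n:5]1[n:2][n:8][c:1](-c2cccnc2)[cH:9]1`. On the path named substituted carbon at substituted nitrogen, N5-C1 and N8-C9 form: `N#CC[N:5]=[N+:2]=[N-:8].c1cncc([C:1]#[CH:9])c1>>N#CC[n:5]1[n:2][n:8][cH:9][c:1]1-c1cccnc1`. N2, the middle nitrogen, forms no new bond on either path. The cyano group and the pyridine ring stay as drawn on both sides of either reaction. Each product carries a five-membered ring of three nitrogens and two carbons. What differs is where the two substituents stand. In `N#CCn1nncc1-c1cccnc1` the methylene group and the pyridine ring sit on neighbouring ring atoms, and in `N#CCn1cc(-c2cccnc2)nn1` the ring carbon with the hydrogen lies between them.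

Three questions stay open. How far have the new bonds come at each transition state? How high does each barrier stand? In what do the two transition states differ?

Take the path of the substituted carbon at terminal nitrogen, where the hydrogen-bearing carbon meets the nitrogen with the methylene group and the carbon with the pyridine ring meets the chain end. How far a bond has changed needs a measure, and bond orders are Wiberg bond orders in the IAO basis, at B3LYP-D3(BJ)/def2-SVP. The optimised structure has 2.17 Å for N5-C9 and 2.25 Å for N8-C1 at the transition state of the substituted carbon at terminal nitrogen path. N5-C9 stands at 22% of its change in bond order, and N8-C1 stands at 20% of its change in bond order.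

The other path exchanges the two carbons: C1 meets N5 and C9 meets N8. Its optimised structure has 2.26 Å for N5-C1 and 2.11 Å for N8-C9 at the transition state of the substituted carbon at substituted nitrogen path. N5-C1 stands at 19% of its change in bond order, and N8-C9 stands at 25% of its change in bond order.

How high do the two barriers stand? The energies need a convention: unless something else is named, an energy here is an electronic energy at ωB97M-V/def2-TZVP on geometries from B3LYP-D3(BJ)/def2-SVP in the gas phase, and a barrier is counted from the separated molecules. In the calculation, going from the substituted carbon at terminal nitrogen path to the substituted carbon at substituted nitrogen path lowers the barrier in electronic energy above the separated molecules at ωB97M-V/def2-TZVP//B3LYP-D3(BJ)/def2-SVP in the gas phase by 1.8 kcal/mol, from 19.6 kcal/mol to 17.8 kcal/mol. The substituted carbon at substituted nitrogen path is favoured over the substituted carbon at terminal nitrogen path, of the paths computed.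

In what do the two transition states differ? A good place to begin is their position: where do they stand between the starting molecules and the finished rings? The transition state is early in both paths.

Next comes the balance inside each structure. Which of the two new bonds is the shorter on the way to `N#CC[n:5]1[cH:9][c:1](-c2cccnc2)[n:8][n:2]1`? N8-C1 at the transition state of the substituted carbon at terminal nitrogen path, 2.25 Å, is longer than N5-C9, 2.17 Å. And how do the two bonds compare in progress? N5-C9 and N8-C1 are about equally far along at the transition state of the substituted carbon at terminal nitrogen path.

The same question about length goes to the path toward `N#CC[n:5]1[n:2][n:8][cH:9][c:1]1-c1cccnc1`, where the new bonds join the nitrogens to the opposite carbons. N5-C1 at the transition state of the substituted carbon at substituted nitrogen path, 2.26 Å, is longer than N8-C9, 2.11 Å.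

Last come the finished rings. What energy separates the starting molecules from each product? The reaction energy in electronic energy between the separate, relaxed molecules of the two sides at ωB97M-V/def2-TZVP//B3LYP-D3(BJ)/def2-SVP in the gas phase on the substituted carbon at terminal nitrogen path, -74.2 kcal/mol, is lower than that on the substituted carbon at substituted nitrogen path, -72.9 kcal/mol.

The barriers also come in a second version: in the calculation, the barrier in electronic energy above the separated molecules at B3LYP-D3(BJ)/def2-SVP in the gas phase on the substituted carbon at substituted nitrogen path, 11.8 kcal/mol, is lower than that on the substituted carbon at terminal nitrogen path, 13.9 kcal/mol.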